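I start with what is drawn. The first molecule is `C[N-:3][N+:1]#[C:6]C(F)(F)F`. N3 carries a methyl group and the formal negative charge. N1 carries the positive charge and is bonded to N3. C6 is joined to N1 by a triple bond and carries the trifluoromethyl group. The second molecule is `COC[C:7](C)=[CH2:5]`. C5 is a bare methylene end. C7 bears a methyl group and a methoxymethyl group.

Each molecule offers two reacting ends. I count two pairings and commit to them. I write one down: `C[N-:3][N+:1]#[C:6]C(F)(F)F.COC[C:7](C)=[CH2:5]>>COC[C@@:7]1(C)[C:6](C(F)(F)F)=[N:1][N:3](C)[CH2:5]1`. Here C6-C7 forms and N3-C5 forms. I call this the substituted carbon at carbon path. The other pairing is `C[N-:3][N+:1]#[C:6]C(F)(F)F.COC[C:7](C)=[CH2:5]>>COC[C@:7]1(C)[N:3](C)[N:1]=[C:6](C(F)(F)F)[CH2:5]1`. Here C6-C5 forms and N3-C7 forms. This is the substituted carbon at nitrogen path.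

Two bonds form on each path. C7-C5 drops to a single bond on each path as well. Each product has a five-membered ring, with N3 next to N1 and C6 doubly bonded to N1. The difference lies in what C7 ends up bonded to: C6 on one path, N3 on the other.

Before any number, I recall how the forecaster reasoned. The forecaster reasoned that the trifluoromethyl group would make C6 the more electrophilic end. It reasoned that the two groups on C7 would push electron density toward C5. The forecaster expected that the best orbital match would join C6 to C5 and N3 to C7. It argued that the rival pairing would force the trifluoromethyl group on C6 against the two groups on C7. The forecaster judged that these two effects would reinforce each other. The forecaster expected that the substituted carbon at nitrogen path would have the lower barrier. The forecaster also guessed a size for the gap.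

The level is ωB97M-V/def2-TZVP//B3LYP-D3(BJ)/def2-SVP in the gas phase, the energies are given in electronic energy and a barrier is counted from the separated molecules, unless something else is named. The order of the two barriers: the blind forecast that the substituted carbon at nitrogen path would have the lower barrier holds: the barrier in electronic energy above the separated molecules at ωB97M-V/def2-TZVP//B3LYP-D3(BJ)/def2-SVP in the gas phase on the substituted carbon at carbon path, 8.6 kcal/mol, is higher than that on the substituted carbon at nitrogen path, 6.4 kcal/mol. The blind forecast of 3.5 kcal/mol for the gap by which the substituted carbon at nitrogen path would lie below the other, both barriers taken in electronic energy above the separated molecules at ωB97M-V/def2-TZVP//B3LYP-D3(BJ)/def2-SVP in the gas phase, came out 1.3 kcal/mol too large, which counts as a hit.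

Now I go inside the two transition states. In each one the reacting atoms form a ring of five atoms. The bond orders are of Wiberg's kind, in the IAO basis, at B3LYP-D3(BJ)/def2-SVP.

I take the pairing of C6 with C7. The optimised structure has C6-C7 at 2.36 Å and N3-C5 at 2.42 Å at the transition state of the substituted carbon at carbon path. On average the two forming bonds stand at 22% of their change in bond order.

Now I take the pairing of C6 with C5. Here the geometry has C6-C5 at 2.32 Å and N3-C7 at 2.57 Å at the transition state of the substituted carbon at nitrogen path. On average the two forming bonds stand at 19% of their change in bond order.

Next I fix the gap between the two barriers. The barrier in electronic energy above the separated molecules at ωB97M-V/def2-TZVP//B3LYP-D3(BJ)/def2-SVP in the gas phase of the substituted carbon at nitrogen path lies 2.2 kcal/mol below that of the substituted carbon at carbon path. The substituted carbon at nitrogen path is favoured over the substituted carbon at carbon path, of the paths computed.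

What separates the two saddle points? I ask about progress along the path. The mean share of their change in bond order that the two forming bonds have made at the transition state of the substituted carbon at carbon path, 22%, and that at the transition state of the substituted carbon at nitrogen path, 19%, are about the same. The transition state is early in both paths.

How evenly do the two forming bonds share the work? The synchronicity at the transition state of the substituted carbon at carbon path, 0.95, is larger than that at the transition state of the substituted carbon at nitrogen path, 0.81.

I turn to the products. The reaction energy in electronic energy between the separate, relaxed molecules of the two sides at ωB97M-V/def2-TZVP//B3LYP-D3(BJ)/def2-SVP in the gas phase on the substituted carbon at nitrogen path, -75.5 kcal/mol, is lower than that on the substituted carbon at carbon path, -74.1 kcal/mol.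

One more pair of barriers remains to be set side by side. The barrier in electronic energy above the separated molecules at B3LYP-D3(BJ)/def2-SVP in the gas phase on the substituted carbon at nitrogen path, 1.3 kcal/mol, is lower than that on the substituted carbon at carbon path, 3.0 kcal/mol.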